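The cyano member: `C[C:4]([CH3:9])=[CH:8][CH-:7][N+:10]#[C:6]C#N>>C[C:4](=[CH2:9])/[CH:8]=[CH:7]\[N:10]=[CH:6]\C#N`. The isopropyl member: `CC(C)[C:6]#[N+:10][CH-:7][CH:8]=[C:4](C)[CH3:9]>>CC(C)/[CH:6]=[N:10]/[CH:7]=[CH:8]\[C:4](C)=[CH2:9]`.

The pair shown is made of two reactions of a single class: each time, from left to right as drawn, a [1,6] shift of hydrogen from a methyl group, cis to the dipole on the far carbon of the vinyl group, to the nitrile carbon of a C-vinyl nitrile ylide, giving a 2-azatriene.

The cyano member and the isopropyl member share one skeleton: a chain running from C9 through C4, C8, C7 and N10 to C6, with a further methyl group on C4. On the left-hand side of each reaction stands the nitrile ylide, in which C9 is a methyl carbon carrying H9, C4 and C8 share a double bond, C7 bears a formal negative charge, N10 bears a formal positive charge, and a triple bond joins N10 to C6. On the right-hand side stands the uncharged azatriene. The bond H9-C6 is new there, and H9-C9 is gone. C9-C4 rises to a double bond, C8-C7 rises to a double bond, and C4-C8 drops to a single bond. The triple bond of the ylide appears as a carbon-nitrogen double bond, and both formal charges are gone. The one group that differs is the substituent on C6: a cyano group in the cyano member, an isopropyl group in the isopropyl member. On both sides this group is bonded directly to C6, an atom whose bonds change, and it stands at the opposite end of the chain from C9.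

The structures of reactants and products were optimised once, at B3LYP-D3(BJ)/def2-SVP, and both levels use them; a reaction energy is, for both members, the difference between the reactant and the product, each at its lowest located minimum, left-hand side subtracted from right-hand side; lower means further towards the negative; at 1.0 kcal/mol or less apart, two reaction energies are too close to call; the reaction energies compared are electronic ones, for the gas phase. The cyano member's reaction energy at B3LYP-D3(BJ)/def2-SVP amounts to -21.4 kcal/mol, the isopropyl member's to -22.7 kcal/mol; the two differ by 1.3 kcal/mol, with the isopropyl member the lower. The reaction energies at B3LYP-D3(BJ)/def2-TZVP are -22.2 kcal/mol (the cyano member) and -23.0 kcal/mol (the isopropyl member); with a difference of 0.8 kcal/mol no lower member is named. Run the isopropyl member's reaction forwards and the cyano member's backwards, on paper: the energy of that exchange is the isopropyl member's reaction energy less the cyano member's. The cyano member's reaction energy shifts by -0.8 kcal/mol between B3LYP-D3(BJ)/def2-SVP and B3LYP-D3(BJ)/def2-TZVP; the isopropyl member's shifts by -0.3 kcal/mol: the difference goes from -1.3 kcal/mol to -0.8 kcal/mol, a change of 0.5 kcal/mol. The count for this class covers 123 pairs built from 113 reactions: this change of level shifts a reaction energy by 0.7 kcal/mol and the difference within a pair by 0.4 kcal/mol, median sizes; in eight pairs out of ten the difference changes by at most 0.7 kcal/mol; a lower member is named at B3LYP-D3(BJ)/def2-SVP in 88 pairs; at B3LYP-D3(BJ)/def2-TZVP that member stays lower in 77, gives way in none, and the call is too close in 11; the pairs counted for the class include this pair. For a pair of the class that was not counted, no correction is applied: the difference at B3LYP-D3(BJ)/def2-SVP is taken over at B3LYP-D3(BJ)/def2-TZVP, and eight times out of ten that misses by 0.7 kcal/mol or less; in 77 of the 88 ranked pairs the lower member stays the same; a difference changes by 0.4 kcal/mol in the median, a reaction energy on its own shifts by 0.7 kcal/mol: more, though not twice as much; the counts compare one setting with the other and give no verdict on either level. For this pair the rule is off by 0.5 kcal/mol, a miss within the 0.7 kcal/mol that covers eight pairs in ten; and a ranking is possible at B3LYP-D3(BJ)/def2-SVP (the isopropyl member lower) but not at B3LYP-D3(BJ)/def2-TZVP.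

How often such an estimate holds was counted on some computed cases of the class; for further cases it may hold less often.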